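Student: How close can someone come to the barrier and the transition state of this reaction from the drawn structures alone?

Tutor: Let us begin with what the forecaster could see and what it could not. It saw no number of the calculation. It did see the two structures, the bonds that change and the question put to it. The reaction as drawn is `O=c1o[cH:5][cH:7][cH:9][c:8]1F.FC(F)[C:3]#[CH:4]>>O=C1O[C@@H:5]2[CH:7]=[CH:9][C@@:8]1(F)[C:3](C(F)F)=[CH:4]2`. As drawn, from left to right, this step is a Diels-Alder reaction of a 2-pyrone with an alkyne. Partner A is `O=c1o[cH:5][cH:7][cH:9][c:8]1F`, which bears C5, C7, C8 and C9, and partner B is `[CH:4]#[C:3]C(F)F`, which bears C3 and C4.

Read the drawing with me. Partner A is a six-membered ring that contains one oxygen and a carbonyl group. In that ring, C5 is the carbon bonded to the ring oxygen, while C8 carries the fluorine and sits next to the carbonyl carbon. C7 and C9 lie between those two. In partner B, C4 carries a hydrogen and C3 carries the difluoromethyl group. Two bonds form, C5-C4 and C8-C3. In the drawn product, C7 and C9 share a double bond, and so do C3 and C4.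

Now follow the forecaster's reasoning. The forecaster reasoned that the lactone ring would make this a demanding addition. It argued that joining two molecules should add sharply to the electronic cost. It guessed a figure for the free-energy barrier from those two costs.

Then it turned to the lengths. The forecaster mistakenly thought the lone pair of the ring oxygen would push density onto C5, whereas in the diene that density goes to C7 and C8. It reasoned that the difluoromethyl group would polarise the triple bond and make C4 the more electrophilic carbon. By that reasoning, pairing C5 with C4 should give the shorter bond at the transition state. The forecaster expected C8-C3 to be considerably longer, with weaker electronic matching and the difluoromethyl group on C3 holding it back. Overall the forecaster judged the transition state central.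

Now to the calculation, starting with the geometry. Along the path the bonds change in one stage. The optimised structure has a C5-C4 distance of 2.15 Å at the transition state. The forecast of 2.15 Å for C5-C4 is exactly the calculated value and counts as a hit. The other new bond comes out with a C8-C3 distance of 2.33 Å. The forecast of 2.42 Å for C8-C3 is 0.09 Å longer than the calculated value and counts as a hit. Set side by side, C5-C4 at the transition state, 2.15 Å, is shorter than C8-C3, 2.33 Å. In the product the distances are a C8-C3 distance of 1.52 Å at the product end of the path and a C5-C4 distance of 1.52 Å.

Lengths are one gauge of the saddle point, and bond orders are another. The bond orders are of Wiberg's kind, in the IAO basis and the charges are IAO charges, at B3LYP-D3(BJ)/def2-SVP. Inside partner A, the saddle point has a C9-C7 bond order of 1.44 at the transition state, a C8-C9 bond order of 1.38 and a C7-C5 bond order of 1.37. The triple bond of partner B stands at a C3-C4 bond order of 2.46. For the new bonds, the transition state carries a C8-C3 bond order of 0.26 and a C5-C4 bond order of 0.37. C8-C3 stands at 27% of its change in bond order, and C5-C4 stands at 37% of its change in bond order. The two forming bonds have made 32% of their change in bond order on average. The blind forecast that the transition state would be central does not hold: the saddle point is early.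

Energy comes last. What follows is free energy (harmonic, 1 atm) at PBE0-D3(BJ)/def2-TZVP on geometries from B3LYP-D3(BJ)/def2-SVP in the gas phase wherever nothing else is named, with each barrier counted from the separated molecules. Across the whole step, the calculation arrives at a reaction energy in free energy (harmonic, 1 atm) between the separate, relaxed molecules of the two sides at PBE0-D3(BJ)/def2-TZVP//B3LYP-D3(BJ)/def2-SVP in the gas phase that comes to -27.7 kcal/mol. Take the frontier orbitals next: partner A has the HOMO of partner A at -6.8 eV at B3LYP-D3(BJ)/def2-SVP and the LUMO of partner A at -2.0 eV at B3LYP-D3(BJ)/def2-SVP. Partner B has the HOMO of partner B at -8.5 eV at B3LYP-D3(BJ)/def2-SVP and the LUMO of partner B at -0.1 eV at B3LYP-D3(BJ)/def2-SVP. Between the two molecules, the gap from the HOMO of partner A to the LUMO of partner B at B3LYP-D3(BJ)/def2-SVP, 6.7 eV, and the gap from the HOMO of partner B to the LUMO of partner A at B3LYP-D3(BJ)/def2-SVP, 6.5 eV, are about the same.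

What does each partner pay to take on its shape at the saddle point? The electronic distortion energy of partner B at B3LYP-D3(BJ)/def2-SVP in the gas phase, 13.0 kcal/mol, is smaller than that of partner A, 18.0 kcal/mol. Against that cost stands an electronic interaction energy of -16.3 kcal/mol between the two distorted partners at the transition state at B3LYP-D3(BJ)/def2-SVP in the gas phase. The climb appears in the first place as a barrier in electronic energy above the separated molecules at B3LYP-D3(BJ)/def2-SVP in the gas phase that comes to 14.8 kcal/mol. Finally, the calculation arrives at a barrier in free energy (harmonic, 1 atm) above the separated molecules at PBE0-D3(BJ)/def2-TZVP//B3LYP-D3(BJ)/def2-SVP in the gas phase that comes to 29.5 kcal/mol. The blind forecast of 31.0 kcal/mol for the barrier in free energy (harmonic, 1 atm) above the separated molecules at PBE0-D3(BJ)/def2-TZVP//B3LYP-D3(BJ)/def2-SVP in the gas phase lies 1.5 kcal/mol over the calculated value and counts as a hit.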